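What sits on the reacting atoms? In `C[C:6](C)=[CH:7]c1ccc(Cl)cc1`, C6 carries two methyl groups, while C7 carries one hydrogen and a para-chlorophenyl ring. In `[CH:9]#[N+:4][S-:2]`, C9 carries one hydrogen and a triple bond to the positively charged N4, and N4 carries the negatively charged S2. The step as drawn is `[CH:9]#[N+:4][S-:2].C[C:6](C)=[CH:7]c1ccc(Cl)cc1>>C[C:6]1(C)[S:2][N:4]=[CH:9][C@H:7]1c1ccc(Cl)cc1`.

As drawn, from left to right, this step is a 1,3-dipolar cycloaddition of a nitrile sulfide to an alkene.

What must change? C9-C7 forms, S2-C6 forms, C9-N4 drops to a double bond, and C7-C6 drops to a single bond.

How hard should that be? The forecaster reasoned that an unstable dipole with a small frontier gap should add easily. It thought that the aryl group on C7 would oppose this by stabilising the double bond. The methyl groups on C6 were thought to raise the alkene's donor level and to hinder the new carbon-sulfur bond. The forecaster expected energy to be released on closing the ring. It reasoned that two pi bonds would be traded for two new single bonds and that a high-energy dipole would be relieved. It judged that the carbon-sulfur bond would temper that release.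

A barrier needs a convention before it means anything: unless something else is named, an energy here is an electronic energy at ωB97M-V/def2-TZVP on geometries from B3LYP-D3(BJ)/def2-SVP in the gas phase, and a barrier is counted from the separated molecules. The calculation finds a 10.1 kcal/mol barrier in electronic energy above the separated molecules at ωB97M-V/def2-TZVP//B3LYP-D3(BJ)/def2-SVP in the gas phase. The blind forecast of 13.0 kcal/mol for the barrier in electronic energy above the separated molecules at ωB97M-V/def2-TZVP//B3LYP-D3(BJ)/def2-SVP in the gas phase came out 2.9 kcal/mol too high.

Is that the whole story of the climb? With vibrations at their zero point, the saddle point stands at an 11.1 kcal/mol barrier in electronic energy with zero-point energy above the separated molecules at ωB97M-V/def2-TZVP//B3LYP-D3(BJ)/def2-SVP in the gas phase. Enthalpy brings a 10.5 kcal/mol barrier in enthalpy above the separated molecules at ωB97M-V/def2-TZVP//B3LYP-D3(BJ)/def2-SVP in the gas phase.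

What does free energy say? The harmonic treatment yields a 22.4 kcal/mol barrier in free energy (harmonic, 1 atm) above the separated molecules at ωB97M-V/def2-TZVP//B3LYP-D3(BJ)/def2-SVP in the gas phase. Treating the low modes after Grimme yields a 22.8 kcal/mol barrier in free energy (low modes after Grimme, 1 atm) above the separated molecules at ωB97M-V/def2-TZVP//B3LYP-D3(BJ)/def2-SVP in the gas phase.

Which reference state lies under those figures? The standard state of a free energy for dissolved species fixes the concentration at which each molecule is counted, where a gas-phase value fixes the pressure. On that concentration footing the harmonic treatment yields a 20.5 kcal/mol barrier in free energy (harmonic, 1 M) above the separated molecules at ωB97M-V/def2-TZVP//B3LYP-D3(BJ)/def2-SVP in the gas phase. The Grimme treatment on the same footing yields a 20.9 kcal/mol barrier in free energy (low modes after Grimme, 1 M) above the separated molecules at ωB97M-V/def2-TZVP//B3LYP-D3(BJ)/def2-SVP in the gas phase.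

From where should the count start? The partners can meet in a complex, and from there the calculation has a 16.2 kcal/mol barrier in electronic energy above the complex of the two partners at ωB97M-V/def2-TZVP//B3LYP-D3(BJ)/def2-SVP in the gas phase. The free energy from that complex shows a 19.3 kcal/mol barrier in free energy (harmonic, 1 atm) above the complex of the two partners at ωB97M-V/def2-TZVP//B3LYP-D3(BJ)/def2-SVP in the gas phase.

Where does the step lead? The path has a reaction energy of -45.5 kcal/mol in electronic energy between the minima at the two ends of the path at ωB97M-V/def2-TZVP//B3LYP-D3(BJ)/def2-SVP in the gas phase. The same path shows a reaction energy of -36.2 kcal/mol in electronic energy between the minima at the two ends of the path at B3LYP-D3(BJ)/def2-SVP in the gas phase. The step has a reaction energy of -51.6 kcal/mol in electronic energy between the separate, relaxed molecules of the two sides at ωB97M-V/def2-TZVP//B3LYP-D3(BJ)/def2-SVP in the gas phase. The blind forecast of -42.0 kcal/mol for the reaction energy in electronic energy between the separate, relaxed molecules of the two sides at ωB97M-V/def2-TZVP//B3LYP-D3(BJ)/def2-SVP in the gas phase came out 9.6 kcal/mol too high.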